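Draw the two starting materials next to each other, `COC(OC)[C@H](C)[c:7]1[n:6][s:9][c:2](=O)[o:8]1` and `CCOC(=O)[C@H](C)[c:7]1[n:6][s:9][c:2](=O)[o:8]1`, and start at the ring. Both carry the same five-membered ring, with C7, N6, S9, C2 and O8 in it and a carbonyl on C2. C7 holds the side chain: a stereocentre with a methyl group, a hydrogen and the group that changes. That group is dimethoxymethyl in one member and ethoxycarbonyl in the other. The reaction takes carbon dioxide out of the ring: C7-O8 breaks, S9-C2 breaks, and C2 and O8 leave as `O=C=O`. What stays behind is the open chain of C7, N6 and S9, drawn `COC(OC)[C@H](C)[C:7]#[N+:6][S-:9]` for the first member and `CCOC(=O)[C@H](C)[C:7]#[N+:6][S-:9]` for the second. The changed group sits on the carbon attached to C7, and none of its own atoms takes part in the bond changes.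

What can a group at that distance do to the barrier? The forecaster reasoned that a saturated carbon between the group and the ring would pass on only weak effects. It reasoned that the ester group should pull harder on C7 than the dimethoxymethyl group, and that this pull would slightly disfavour nitrile character at C7. It thought that the ester carbonyl could turn toward the ring and steady the polarised transition state, and that the two effects would pull against each other. The forecaster concluded that the two barriers should come out about the same, with the dimethoxymethyl member very slightly lower.

Barriers are counted from the reactant at its lowest located minimum; unless something else is named they are given in electronic energy, in the gas phase, at ωB97M-V/def2-TZVP//B3LYP-D3(BJ)/def2-SVP. The blind forecast that the two barriers would come out about the same does not hold: the barrier in electronic energy above the reactant at its lowest located minimum at ωB97M-V/def2-TZVP//B3LYP-D3(BJ)/def2-SVP in the gas phase for the dimethoxymethyl member, 37.4 kcal/mol, is lower than that for the ethoxycarbonyl member, 39.5 kcal/mol. On the size of the gap, the blind forecast of 0.5 kcal/mol for the gap between the two barriers in electronic energy above the reactant at its lowest located minimum at ωB97M-V/def2-TZVP//B3LYP-D3(BJ)/def2-SVP in the gas phase came out 1.6 kcal/mol too small. Set side by side, the barrier in electronic energy above the reactant at its lowest located minimum at ωB97M-V/def2-TZVP//B3LYP-D3(BJ)/def2-SVP in the gas phase of the ethoxycarbonyl member lies 2.1 kcal/mol above that of the dimethoxymethyl member.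

Now the transition states. The charges are IAO charges and the bond orders are of Wiberg's kind, in the IAO basis, at B3LYP-D3(BJ)/def2-SVP. The bond to ask about now is C7-O8, on the atom that carries the side chain, and then S9-C2. C7-O8 is further along than S9-C2 at the transition state of the dimethoxymethyl member, and at the transition state of the ethoxycarbonyl member, C7-O8 is further along than S9-C2. For distances and charges, the two members are about the same in the C7-O8 distance, the S9-C2 distance, the charge on C7, the charge on S9, the charge on C2 and the charge on O8, all at the transition state. As for the place of the saddle point along the path, the transition state is late in both members.

The step ends with carbon dioxide and the open chain apart from each other, and there the reaction energy in electronic energy between the separate, relaxed molecules of the two sides at ωB97M-V/def2-TZVP//B3LYP-D3(BJ)/def2-SVP in the gas phase for the dimethoxymethyl member, 21.3 kcal/mol, is lower than that for the ethoxycarbonyl member, 23.5 kcal/mol. The geometry calculations carry barriers of their own: the barrier in electronic energy above the reactant at its lowest located minimum at B3LYP-D3(BJ)/def2-SVP in the gas phase for the ethoxycarbonyl member, 32.7 kcal/mol, is higher than that for the dimethoxymethyl member, 31.0 kcal/mol.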